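What happens to the barrier of this cycloaddition when the fluoro group on the diene is replaced by a methyl group?

Start with what the drawings show. The fluoro diene `[CH2:2]=[CH:9][C:7](=[CH2:5])F` and the methyl diene `[CH2:2]=[CH:9][C:7](=[CH2:5])C` both meet the aldehyde `C/[CH:1]=[CH:8]/C=O`, which carries a methyl group on C1 and the aldehyde group on C8. Two bonds form, C2-C1 and C5-C8. The group that varies sits on C7, a diene carbon that forms no new bond. C7 is bonded to C5, one end of the diene, and to C9, the neighbour of C2 at the other end.

The forecaster reasoned that the aldehyde group would make the alkene poor in electrons, so the barrier should fall as the diene gets richer in them. It expected the methyl group on C7 to donate weakly and to lift the diene's filled orbitals toward the empty orbital of the alkene. It thought that fluorine would push some lone-pair density into the diene, but it reasoned that the strong pull of fluorine on the bonds would lower all the diene's orbitals. The forecaster concluded that the methyl member should have the lower barrier, and it guessed a size for the gap.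

Unless something else is named, an energy here is an electronic energy at ωB97M-V/def2-TZVP on geometries from B3LYP-D3(BJ)/def2-SVP in the gas phase, and a barrier is counted from the separated molecules. Concerning the order of the two barriers, the blind forecast that the methyl member would have the lower barrier holds: the barrier in electronic energy above the separated molecules at ωB97M-V/def2-TZVP//B3LYP-D3(BJ)/def2-SVP in the gas phase for the methyl member, 19.0 kcal/mol, is lower than that for the fluoro member, 20.6 kcal/mol. The blind forecast of 1.5 kcal/mol for the gap by which the methyl member would lie below the other, both barriers taken in electronic energy above the separated molecules at ωB97M-V/def2-TZVP//B3LYP-D3(BJ)/def2-SVP in the gas phase, came out 0.1 kcal/mol too small, which counts as a hit.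

In the calculation, the barrier in electronic energy above the separated molecules at ωB97M-V/def2-TZVP//B3LYP-D3(BJ)/def2-SVP in the gas phase of the fluoro member lies 1.6 kcal/mol above that of the methyl member. For a second set of energies, the barrier in electronic energy above the separated molecules at B3LYP-D3(BJ)/def2-SVP in the gas phase for the methyl member, 11.7 kcal/mol, is lower than that for the fluoro member, 13.9 kcal/mol.

Next, look at each transition state. Charges are IAO charges and bond orders are Wiberg bond orders in the IAO basis, at B3LYP-D3(BJ)/def2-SVP. Begin with the bond beside the changed group, C5-C8, and then take C2-C1. In the optimised structures, at the transition state of the fluoro member, C2-C1 is further along than C5-C8, and at the transition state of the methyl member, C5-C8 is less advanced than C2-C1. As for where each one sits on the path, the transition state is early in both members. Set side by side, the two members are about the same in the share of its change in bond order that C2-C1 has made, the share of its change in bond order that C5-C8 has made, the charge on C2, the charge on C1 and the charge on C8, all at the transition state. Where the step ends comes next, and there the reaction energy in electronic energy between the separate, relaxed molecules of the two sides at ωB97M-V/def2-TZVP//B3LYP-D3(BJ)/def2-SVP in the gas phase for the methyl member, -42.6 kcal/mol, and that for the fluoro member, -42.3 kcal/mol, are about the same.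

Now to C5, the carbon bonded to C7: the charge on C5 at the transition state of the methyl member, -0.26 e, is more positive than that at the transition state of the fluoro member, -0.31 e. How does that charge go with the barrier in this pair?

In this pair the lower barrier in electronic energy above the separated molecules at ωB97M-V/def2-TZVP//B3LYP-D3(BJ)/def2-SVP in the gas phase goes with the less negative charge on C5 at the transition state.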